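`CCOC(=O)/[CH:7]=[CH:2]/[CH:3]=[CH:1]\[CH:11]=[CH:8]/[CH:4]=[CH2:5]`

One bond has to be made, C5-C7, and no bond has to be broken outright, in this reaction: `CCOC(=O)/[CH:7]=[CH:2]/[CH:3]=[CH:1]\[CH:11]=[CH:8]/[CH:4]=[CH2:5]>>CCOC(=O)[C@@H:7]1[CH2:5]\[CH:4]=[CH:8]/[CH:11]=[CH:1]\[CH:3]=[CH:2]/1`. C5 is the methylene end of the chain and C7 is the carbon that bears the ester group, so closing C5-C7 joins the two ends and gives a ring of eight carbons. The ester group stays on C7 from one side of the arrow to the other. Along the chain the double bonds shift as well: C5-C4, C8-C11, C1-C3 and C2-C7 drop to single bonds, while C4-C8, C11-C1 and C3-C2 rise to double bonds.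

The step drawn here, read from left to right, is an 8 pi electrocyclic ring closure of an octatetraene. The barrier is counted from the lowest conformer of the tetraene; the reactant end of the computed path is a coiled form of the chain that lies above that conformer, so the small height over that end is not the barrier of the reaction.

The saddle point and the minima on both sides were optimised at B3LYP-D3(BJ)/def2-SVP in the gas phase. The saddle point has the s-cis shape: the non-reacting carbonyl group on C7 has its oxygen on the same side of its bond to C7 as the double bond C2-C7. For a chemist planning around this closure, two things are open. How high is the barrier on the way from the open chain to the ring? And how far apart do the numbers lie when other levels are run as single points on those structures?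

For what comes next, unless something else is named, barriers are counted from the reactant at its lowest located minimum and given in electronic energy, in the gas phase, at B3LYP-D3(BJ)/def2-SVP. The closure has a 12.1 kcal/mol barrier in electronic energy above the reactant at its lowest located minimum at B3LYP-D3(BJ)/def2-SVP in the gas phase. The step from chain to ring comes with a reaction energy of -6.0 kcal/mol in electronic energy between the reactant and the product, each at its lowest located minimum at B3LYP-D3(BJ)/def2-SVP in the gas phase.

Now the other levels, taken one by one. First comes PBE0-D3(BJ)/def2-SVP, which carries the same basis set as the level of the optimisation. The closure now has an 11.3 kcal/mol barrier in electronic energy above the reactant at its lowest located minimum at PBE0-D3(BJ)/def2-SVP//B3LYP-D3(BJ)/def2-SVP in the gas phase. The step from chain to ring has a reaction energy of -11.7 kcal/mol in electronic energy between the reactant and the product, each at its lowest located minimum at PBE0-D3(BJ)/def2-SVP//B3LYP-D3(BJ)/def2-SVP in the gas phase. Set against the starting level, going from B3LYP-D3(BJ)/def2-SVP to PBE0-D3(BJ)/def2-SVP//B3LYP-D3(BJ)/def2-SVP, in electronic energy in the gas phase, moves the barrier, counted from the reactant at its lowest located minimum, by 0.8 kcal/mol: the two values count as about the same.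

Next come two levels that carry one basis set between them, M06-2X/6-311+G(d,p) and ωB97X-D/6-311+G(d,p). The first of the pair puts a 14.5 kcal/mol barrier in electronic energy above the reactant at its lowest located minimum at M06-2X/6-311+G(d,p)//B3LYP-D3(BJ)/def2-SVP in the gas phase in front of the ring closure. Its energy for the whole step is a reaction energy of -10.2 kcal/mol in electronic energy between the reactant and the product, each at its lowest located minimum at M06-2X/6-311+G(d,p)//B3LYP-D3(BJ)/def2-SVP in the gas phase. Going from B3LYP-D3(BJ)/def2-SVP to M06-2X/6-311+G(d,p)//B3LYP-D3(BJ)/def2-SVP, in electronic energy in the gas phase, raises the barrier, counted from the reactant at its lowest located minimum, by 2.4 kcal/mol.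

The second of the pair gives the closure a 14.7 kcal/mol barrier in electronic energy above the reactant at its lowest located minimum at ωB97X-D/6-311+G(d,p)//B3LYP-D3(BJ)/def2-SVP in the gas phase. For the whole step it gives a reaction energy of -10.9 kcal/mol in electronic energy between the reactant and the product, each at its lowest located minimum at ωB97X-D/6-311+G(d,p)//B3LYP-D3(BJ)/def2-SVP in the gas phase. Going from B3LYP-D3(BJ)/def2-SVP to ωB97X-D/6-311+G(d,p)//B3LYP-D3(BJ)/def2-SVP, in electronic energy in the gas phase, raises the barrier, counted from the reactant at its lowest located minimum, by 2.6 kcal/mol.

The remaining level is ωB97M-V/def2-TZVP, with a basis set of its own. Here the closure has a 16.0 kcal/mol barrier in electronic energy above the reactant at its lowest located minimum at ωB97M-V/def2-TZVP//B3LYP-D3(BJ)/def2-SVP in the gas phase. The ring comes with a reaction energy of -11.1 kcal/mol in electronic energy between the reactant and the product, each at its lowest located minimum at ωB97M-V/def2-TZVP//B3LYP-D3(BJ)/def2-SVP in the gas phase. Going from B3LYP-D3(BJ)/def2-SVP to ωB97M-V/def2-TZVP//B3LYP-D3(BJ)/def2-SVP, in electronic energy in the gas phase, raises the barrier, counted from the reactant at its lowest located minimum, by 3.9 kcal/mol.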